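`[CH2:5]=[N+:8]=[N-:7].C1C[CH:4]=[C:1](C2OCCO2)C1`

What happens to the barrier of this cycloaddition when the propyl group on C1 of the cyclopentene is replaced by a 1,3-dioxolan-2-yl group?

Let us begin with the drawing: `[CH2:5]=[N+:8]=[N-:7].C1C[CH:4]=[C:1](C2OCCO2)C1>>C1C[C@@H:4]2[N:7]=[N:8][CH2:5][C@:1]2(C2OCCO2)C1`. In `[CH:4]1=[C:1](C2OCCO2)CCC1` the ring double bond runs between C1 and C4. C1 carries the 1,3-dioxolan-2-yl group, and C4 carries one hydrogen. The other alkene, `CCC[C:1]1=[CH:4]CCC1`, has a propyl group on C1 and is the same in every other respect. The group that varies therefore sits directly on an atom that gains a bond. The partner in both members is diazomethane, `[CH2:5]=[N+:8]=[N-:7]`. Two bonds form: C5-C1 from its carbon end and N7-C4 from its terminal nitrogen. A ring of five atoms closes.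

The forecaster reasoned that the diazo compound would act as a nucleophilic dipole and that withdrawing groups on the alkene would lower the barrier while alkyl donors would raise it. The forecaster thought that the propyl group would be a simple alkyl donor. The forecaster argued that the carbon bearing two oxygens would withdraw electrons by induction. It reasoned that the carbon-oxygen antibonding orbitals of the acetal could accept density from the forming bond at C1. It expected the 1,3-dioxolan-2-yl member to have the lower barrier. The forecaster thought a remote inductive group would act more weakly than a conjugated acceptor, and it guessed a size for the gap.

Unless something else is named, an energy here is an electronic energy at ωB97M-V/def2-TZVP on geometries from B3LYP-D3(BJ)/def2-SVP in the gas phase and a barrier is counted from the separated molecules. In the calculation, the blind forecast that the 1,3-dioxolan-2-yl member would have the lower barrier holds: the barrier in electronic energy above the separated molecules at ωB97M-V/def2-TZVP//B3LYP-D3(BJ)/def2-SVP in the gas phase for the 1,3-dioxolan-2-yl member, 15.4 kcal/mol, is lower than that for the propyl member, 18.7 kcal/mol. The blind forecast of 1.5 kcal/mol for the gap by which the 1,3-dioxolan-2-yl member would lie below the other, both barriers taken in electronic energy above the separated molecules at ωB97M-V/def2-TZVP//B3LYP-D3(BJ)/def2-SVP in the gas phase, came out 1.8 kcal/mol too small, which counts as a hit. The barrier in electronic energy above the separated molecules at ωB97M-V/def2-TZVP//B3LYP-D3(BJ)/def2-SVP in the gas phase of the propyl member lies 3.3 kcal/mol above that of the 1,3-dioxolan-2-yl member.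

Now the transition states. By bond order is meant the Wiberg bond order in the IAO basis, at B3LYP-D3(BJ)/def2-SVP. The group stands on C1. The bond to ask about is C5-C1, with N7-C4 beside it. The two members are about the same in the C5-C1 distance, the N7-C4 distance, the share of its change in bond order that C5-C1 has made and the share of its change in bond order that N7-C4 has made, all at the transition state. Within one member the two bonds can also be set against each other: at the transition state of the 1,3-dioxolan-2-yl member, C5-C1 and N7-C4 are about equally far along. As for the place on the path, the transition state is early in both members.

Where the step ends is a matter of the reaction energies: the reaction energy in electronic energy between the separate, relaxed molecules of the two sides at ωB97M-V/def2-TZVP//B3LYP-D3(BJ)/def2-SVP in the gas phase for the propyl member, -39.6 kcal/mol, is higher than that for the 1,3-dioxolan-2-yl member, -43.3 kcal/mol. A second pair of barriers remains: the barrier in electronic energy above the separated molecules at B3LYP-D3(BJ)/def2-SVP in the gas phase for the 1,3-dioxolan-2-yl member, 11.1 kcal/mol, is lower than that for the propyl member, 15.0 kcal/mol.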